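A: On the left of `O=[S:1]1(=O)[CH2:6][CH:9]=[CH:5][C:10](c2cccc(C(F)(F)F)c2)=[CH:3][CH2:4]1>>O=[S:1]=O.FC(F)(F)c1cccc(/[C:10](=[CH:5]/[CH:9]=[CH2:6])[CH:3]=[CH2:4])c1`, S1 carries two oxygens and is bonded to two methylene carbons, C4 and C6. The ring has seven atoms. The aryl group with its trifluoromethyl substituent stands on C10, which is bonded to C3 and C5.

B: And what changes on the way across?

A: C6-S1 and C4-S1 break, and sulfur leaves with both its oxygens. C6-C9 rises to a double bond, C5-C10 rises to a double bond and C3-C4 rises to a double bond, while C9-C5 drops to a single bond and C10-C3 drops to a single bond. The step drawn here, read from left to right, is a cheletropic loss of sulfur dioxide from a 2,7-dihydrothiepine 1,1-dioxide to a hexa-1,3,5-triene whose middle double bond is cis along the chain.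

B: What should one expect from the structures alone?

A: The forecaster argued that the oxygens on sulfur would make both carbon-sulfur bonds weak and polar. The forecaster reasoned that these bonds would break in one saddle point with the new conjugation only partly established. The forecaster also reasoned that the barrier should lie below that of the five-membered analogue because the larger ring would be floppier and would let the sulfur leave from a better geometry.

B: And the balance of the whole step?

A: The forecaster expected a trade of two carbon-sulfur single bonds for extra conjugation and a free sulfur dioxide molecule. The forecaster judged that trade to be still uphill in electronic energy, though less so than for the five-membered analogue because more conjugation would be gained.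

B: How high is the saddle point?

A: Barriers are counted from the reactant at its lowest located minimum; unless something else is named they are given in electronic energy, in the gas phase, at ωB97M-V/def2-TZVP//B3LYP-D3(BJ)/def2-SVP. The calculation finds a 37.4 kcal/mol barrier in electronic energy above the reactant at its lowest located minimum at ωB97M-V/def2-TZVP//B3LYP-D3(BJ)/def2-SVP in the gas phase. The blind forecast of 27.0 kcal/mol for the barrier in electronic energy above the reactant at its lowest located minimum at ωB97M-V/def2-TZVP//B3LYP-D3(BJ)/def2-SVP in the gas phase came out 10.4 kcal/mol too low.

B: And with zero-point energy?

A: That kind of energy brings a 34.6 kcal/mol barrier in electronic energy with zero-point energy above the reactant at its lowest located minimum at ωB97M-V/def2-TZVP//B3LYP-D3(BJ)/def2-SVP in the gas phase. Enthalpy brings a 35.2 kcal/mol barrier in enthalpy above the reactant at its lowest located minimum at ωB97M-V/def2-TZVP//B3LYP-D3(BJ)/def2-SVP in the gas phase. The harmonic free energy stands as a 32.7 kcal/mol barrier in free energy (harmonic, 1 atm) above the reactant at its lowest located minimum at ωB97M-V/def2-TZVP//B3LYP-D3(BJ)/def2-SVP in the gas phase.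

B: What does the treatment of low modes do?

A: Grimme's treatment places the entropy of each vibration between that of a harmonic oscillator and that of a free rotor, the closer to the rotor the softer the vibration, while zero-point energy and enthalpy stay harmonic. Here it brings a 33.3 kcal/mol barrier in free energy (low modes after Grimme, 1 atm) above the reactant at its lowest located minimum at ωB97M-V/def2-TZVP//B3LYP-D3(BJ)/def2-SVP in the gas phase.

B: The standard state?

A: The harmonic treatment has a 32.7 kcal/mol barrier in free energy (harmonic, 1 M) above the reactant at its lowest located minimum at ωB97M-V/def2-TZVP//B3LYP-D3(BJ)/def2-SVP in the gas phase. The treatment after Grimme has a 33.3 kcal/mol barrier in free energy (low modes after Grimme, 1 M) above the reactant at its lowest located minimum at ωB97M-V/def2-TZVP//B3LYP-D3(BJ)/def2-SVP in the gas phase.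

B: Is there a second starting point for the count?

A: The end of the path supplies one, with a 37.2 kcal/mol barrier in electronic energy above the minimum at the reactant end of the path at ωB97M-V/def2-TZVP//B3LYP-D3(BJ)/def2-SVP in the gas phase.

B: Where does the step lead?

A: The step carries a 23.2 kcal/mol reaction energy in electronic energy between the minima at the two ends of the path at ωB97M-V/def2-TZVP//B3LYP-D3(BJ)/def2-SVP in the gas phase. Next to it stands a 12.6 kcal/mol reaction energy in electronic energy between the minima at the two ends of the path at B3LYP-D3(BJ)/def2-SVP in the gas phase. Beside these stands a 21.2 kcal/mol reaction energy in electronic energy between the separate, relaxed molecules of the two sides at ωB97M-V/def2-TZVP//B3LYP-D3(BJ)/def2-SVP in the gas phase. The blind forecast of 8.0 kcal/mol for the reaction energy in electronic energy between the separate, relaxed molecules of the two sides at ωB97M-V/def2-TZVP//B3LYP-D3(BJ)/def2-SVP in the gas phase came out 13.2 kcal/mol too low.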